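Which molecule pays the bill for getting this ring closed? I read this like any reaction scheme, with the bonds and the groups coming ahead of the numbers. The reaction as drawn is `[CH:6]#[N+:3][O-:8].C/[CH:9]=[N:4]/c1ccc(F)cc1>>C[C@@H:9]1[O:8][N:3]=[CH:6][N:4]1c1ccc(F)cc1`. As drawn, from left to right, this step is a 1,3-dipolar cycloaddition of a nitrile oxide to an imine. Partner A is `[CH:6]#[N+:3][O-:8]`, which bears N3, C6 and O8, and partner B is `C/[CH:9]=[N:4]/c1ccc(F)cc1`, which bears N4 and C9.

Two bonds form, C6-N4 and O8-C9, and the product is a five-membered ring made of C9, O8, N3, C6 and N4. The drawing also demands changes in bonds that are already there: N4-C9 drops to a single bond, and C6-N3 ends as a double bond. As for the groups, the fluorophenyl ring stands on N4 and a methyl group on C9, while C6 carries a hydrogen. Do the two new bonds come along at one pace? Which molecule gives up electrons on the way? How much does each partner have to bend?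

What do the two new bonds look like at the top of the climb? The optimised saddle point has lengths of 1.99 Å for C6-N4 and 2.49 Å for O8-C9 at the transition state. In the ring itself, the path ends with a C6-N4 distance of 1.38 Å at the product end of the path and an O8-C9 distance of 1.43 Å.

A word on the yardstick: the charges are IAO charges and the bond orders are of Wiberg's kind, in the IAO basis, at B3LYP-D3(BJ)/def2-SVP. How far has each new bond come? The bond order of C6-N4 at the transition state, 0.36, is larger than that of O8-C9, 0.16. In terms of progress, C6-N4 stands at 32% of its change in bond order at the transition state, and O8-C9 stands at 16% of its change in bond order. On average the two forming bonds stand at 24% of their change in bond order, and this is an early transition state. For the bonds already present, the same structure has a C6-N3 bond order of 2.13 at the transition state and an N4-C9 bond order of 1.67.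

Which way do the electrons go? Partner B has given up 0.13 e of charge at the transition state, and partner A has taken up 0.13 e of charge at the transition state. At N4, the path runs from -0.28 e on N4 at the reactant end of the path to -0.22 e on N4 at the transition state.

Now for the cost of all this. What follows is free energy (low modes after Grimme, 1 atm) at ωB97M-V/def2-TZVP on geometries from B3LYP-D3(BJ)/def2-SVP in the gas phase, with each barrier counted from the complex of the two partners, wherever nothing else is named. The step needs a 19.5 kcal/mol barrier above the complex of the two partners, in free energy (low modes after Grimme, 1 atm) at ωB97M-V/def2-TZVP//B3LYP-D3(BJ)/def2-SVP in the gas phase. Back to the bill from the opening question: the electronic distortion energy of partner B at B3LYP-D3(BJ)/def2-SVP in the gas phase, 1.6 kcal/mol, is smaller than that of partner A, 21.6 kcal/mol. Opposite that bill stands an electronic interaction energy of -15.3 kcal/mol between the two distorted partners at the transition state at B3LYP-D3(BJ)/def2-SVP in the gas phase. And where does the step end? The finished ring lies at the close of the path, with a reaction energy that comes to -31.5 kcal/mol between the minima at the two ends of the path, in free energy (low modes after Grimme, 1 atm) at ωB97M-V/def2-TZVP//B3LYP-D3(BJ)/def2-SVP in the gas phase.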